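The non-hydrogen atoms of the bonds to be made and broken carry their labels in the reaction `C[N:4]([CH3:5])[CH2:9]C#N>>C[N+:4]([CH2-:5])=[CH:9]C#N.[H][H]`. The steps classed with this one are steps that start from one molecule, taken from two public data sets and computed anew; they share one pattern of bonds with it: a hydrogen-hydrogen bond forms, two carbon-hydrogen bonds break and a carbon-nitrogen single bond becomes a double bond. Membership goes by the changing bonds and by which of them share an atom, not by what else the molecule bears; the largest member has 7 non-hydrogen atoms.

The reactant is a neutral tertiary amine with N4 as its nitrogen. N4 bears three carbon substituents: an unlabelled methyl group, a second methyl group whose carbon is C5, and a methylene carbon, C9, which carries the cyano group. C5 bears three hydrogens, H5 among them. C9 bears two hydrogens, H9 among them. No hydrogen stands on N4. C5 and C9 are not bonded to each other, as N4 stands between them, and H5 and H9 are separated by four bonds along the chain through C5, N4 and C9. The single reactant molecule supplies both hydrogen atoms, and no second molecule takes part. C5-H5 breaks and C9-H9 breaks, and H5-H9 forms as the bond of dihydrogen, the other product. The organic product is neutral overall and carries two formal charges. N4 is drawn with a positive charge and a double bond to C9, which now bears one hydrogen. C5 is drawn as a methylene end with two hydrogens and a negative charge.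

The two barriers are taken from the minimum at the reactant end of the path; one level serves throughout, B3LYP-D3(BJ)/def2-SVP, for geometries and harmonic frequencies too; free energies are for an ideal gas at 1 atm, 298.15 K; in this class one molecule passes through the saddle point. The Gibbs free energy of activation is the electronic barrier plus the changes in zero-point energy and thermal enthalpy, plus the entropy term, which is minus the temperature times the change in entropy. This step has an electronic barrier of 61.2 kcal/mol; in free energy it stands at 56.7 kcal/mol: a correction of -4.5 kcal/mol. Four in five of 40 counted steps of the class show a correction from -6.7 kcal/mol to -4.6 kcal/mol, median -5.8 kcal/mol; this step's correction lies over that range. On a further step of the class take 5.8 kcal/mol off the electronic barrier and keep a margin of 1.2 kcal/mol: that held in at least four of five counted steps. The rule's answer for this step is 55.4 kcal/mol, the calculated barrier 56.7 kcal/mol; they part by 1.3 kcal/mol: outside the margin. With the geometries unchanged, a better level, ωB97M-V/def2-TZVP, gives this step an electronic barrier of 68.7 kcal/mol.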